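`CC(C)(O)[C@H]1Cc2cc([CH:3]=[O:5])ccc2O1.[MnH:1]<-1<-2(<-[P:7](C)(CC[NH:4]2CC[P:8]1(C)C)C)(<-[C-]#[O+])<-[C-]#[O+]`

Start at the metal, Mn1, with its hydride H1 and the aldehyde waiting beside it: `CC(C)(O)[C@H]1Cc2cc([CH:3]=[O:5])ccc2O1.[MnH:1]<-1<-2(<-[P:7](C)(CC[NH:4]2CC[P:8]1(C)C)C)(<-[C-]#[O+])<-[C-]#[O+]>>CC(C)(O)[C@H]1Cc2cc([CH2:3][O-:5])ccc2O1.[Mn+:1]<-1<-2(<-[P:7](CC[NH:4]2CC[P:8]1(C)C)(C)C)(<-[C-]#[O+])<-[C-]#[O+]`. The ligands of Mn1 at the start include two carbon monoxide ligands and an amine pincer with two dimethylphosphino arms. The amine nitrogen N4 of the pincer keeps its own hydrogen, H4, while the phosphorus atoms P7 and P8 complete the grip on the metal. The partner is an aryl aldehyde, with C3 bonded to O5 as its carbonyl, on a benzene ring fused to an oxygen ring that carries a tertiary alcohol group. What happens here is the shift of a hydride from a pincer complex of manganese to a carbonyl group, as far as the ion pair. As drawn, C3-H1 forms while Mn1-H1 breaks. At the start the two drawn molecules make up a single complex. OrbMol v2 (a neural network potential) yielded both energies and geometries. The complex was treated as a singlet at all three points.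

The forecaster saw the drawing, the kind of step, the method and a note on the starting form, and no number. The forecaster judged H1 quite hydridic, on a metal made electron-rich by the phosphine arms and the amine, and it reasoned that the carbon monoxide ligands, though they pulled some density away, also steadied the cationic fragment left behind. It expected C3 to be slightly less electrophilic, as the aldehyde is conjugated to an electron-rich aryl ring with the ring ether oxygen para to it, and it gave the remote alcohol little part. It took H4 as the key feature, reasoning that its hydrogen bond to O5 would strengthen greatly as O5 gained charge, and it counted this as the main offset to charge separation in the gas phase, at both the top and the finish. The forecaster expected the finish to lie only mildly uphill, with the pair in tight contact and the alkoxide lying near the open site of the cation. It judged the barrier modest, as only the metal-hydride bond needed much reorganising. It reasoned that a slightly uphill step put the top central to slightly late, with Mn1-H1 well stretched and C3-H1 still far above its final length.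

Now the calculation, starting with the travelling hydrogen. C3-H1 measures 1.63 Å at the top. For C3-H1 at the transition state the guess was 1.62 Å, 0.01 Å too short. At the top Mn1-H1 comes to 1.67 Å. The guess of 1.74 Å for Mn1-H1 in the transition structure lay 0.07 Å too long. The amine side and the carbonyl come next. At the top O5···H4 measures 1.85 Å. At the top N4-H4 is 1.03 Å. At the top O5-C3 comes to 1.24 Å. The pincer atoms on the metal complete the picture. At the top Mn1-N4 comes to 2.14 Å, and Mn1-P7 is 2.25 Å at the top. Mn1-P8 is 2.24 Å at the top. No bond lengths are given for the start and the end, as too few were checked. OrbMol v2 imitates ωB97M-V/def2-TZVPD; a small network taught at that level on like steps corrected the electronic energies. On to the energy side of the step. The zero is the first minimum, with gas-phase electronic energy. The calculation shows a barrier that comes to 4.9 kcal/mol. Only one starting conformer and arrangement of the partners was followed. The guess for the barrier, 11.0 kcal/mol, lay 6.1 kcal/mol too high. The second minimum sits 1.7 kcal/mol above the first. On the end minus the start the forecaster gave 5.0 kcal/mol, which is 3.3 kcal/mol too high. The finish sits behind a return barrier of 3.2 kcal/mol. The step ends at an ion pair, in which O5 is held by H4 on N4. At the end H1 still bridges to Mn1, though no bond is drawn. The electronic energies include no zero-point energy, while a hydrogen moves in this step. The remaining steps of the cycle were not computed.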